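Let us put the reaction on the board and take it slowly: `c1c(Br)[c:2]([O-:4])c(Br)cc1NCc1ccccc1.c1cc(F)ccc1[CH2:1][Br:6]>>c1(Br)cc(NCc2ccccc2)cc([c:2]1[O:4][CH2:1]c1ccc(F)cc1)Br.[Br-:6]`.

The forecaster thought that O4 should attack C1 from the back and push out Br6. It expected the anion and the fluorobenzyl bromide to cling together through contacts around the charged oxygen. It reasoned that the two bromines beside the oxygen should make a weaker nucleophile. The amino group opposite the oxygen should offset this only in part. The benzylic ring should help at C1, the para fluorine should count for little, and bromide should leave readily. The forecaster concluded that these influences would balance into one estimate of the barrier. It reasoned that a weak oxygen nucleophile should give a loose transition state. It expected O4-C1 and C1-Br6 to be long there.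

Now we read the drawing ourselves. The drawing shows a displacement of halide from an alkyl halide by an aryloxide. In the substrate, O4 carries the negative charge and is bonded to the ring carbon C2. In the fluorobenzyl bromide, C1 is the methylene carbon and is bonded to Br6. O4-C1 forms and C1-Br6 breaks. In the product, O4 is bonded to C1 and C2, and Br6 stands alone as bromide.

Before we write any energy on the board, we agree on our terms. OrbMol v2 (a neural network potential) supplied the geometries and energies. Throughout, the scale is gas-phase electronic energy, from the partners' complex, unless said otherwise.

How high is the climb? The calculation gives a 14.1 kcal/mol barrier, and the blind guess of 11.0 kcal/mol for the barrier turned out 3.1 kcal/mol too low. One initial conformer lies behind the barrier.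

Let us turn to the saddle point itself. Wiberg bond orders and charges come from GFN2-xTB. Around the carbon under attack, the optimised structure shows O4-C1-Br6 at 164° in the transition state. Between the two partners, the substrate has given up charge at the saddle point, and the fluorobenzyl bromide has taken up charge at the saddle point. Across the reacting centre we find O4-C1 with a bond order of 0.27 at the saddle and C1-Br6 with a bond order of 0.47. On the ring side of the oxygen we write O4-C2 with a bond order of 1.34.

What about the carbon-bromine bond? We note a C1-Br6 separation of 1.98 Å at the path's start. Beside it we set C1-Br6 at 2.52 Å in the transition structure, and the forecast of 2.35 Å for C1-Br6 lay 0.17 Å too short.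

And the carbon-oxygen bond? The computed product has O4-C1 measuring 1.46 Å at the end of the path. Next to that goes O4-C1 at 2.06 Å at the saddle point, and the forecast of 2.00 Å for O4-C1 ended up 0.06 Å too short. The potential mimics ωB97M-V/def2-TZVPD.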